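Which number is the barrier of this reaction, when one saddle point can be quoted in so many ways?

Let us start from the drawing: `F[C:6]([CH:2]=[CH2:9])=[CH2:8].Fc1ccc(C[CH:5]=[O:3])cc1>>Fc1ccc(C[C@@H:5]2[CH2:8][C:6](F)=[CH:2][CH2:9][O:3]2)cc1`. In the left-hand molecule a fluorine sits on C6, right beside the methylene end C8, while C2 carries one hydrogen and stands next to the other methylene end, C9. In the aldehyde, C5 bears the oxygen O3 and a methylene group that leads to a para-fluorophenyl ring. Two bonds must form, C8-C5 and C9-O3, and a six-membered ring closes. C5-O3 drops to a single bond, as do C8-C6 and C2-C9, and C6-C2 rises to a double bond.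

The step drawn here, read from left to right, is a hetero-Diels-Alder reaction of a diene with a heterodienophile.

The forecaster reasoned that the carbonyl would be a poor partner for this diene. It argued that the carbon-oxygen pi bond would be strong and polar. It judged the oxygen end to be a weak partner for a new sigma bond to carbon. The forecaster thought that the fluorine on C6 would make C8 modestly nucleophilic. The barrier should still be distinctly higher than for an all-carbon cycloaddition of an activated alkene.

The forecaster reasoned that two pi bonds would be traded for two sigma bonds and a ring. It expected the carbonyl pi bond to repay less than an alkene's, and it expected the lost conjugation of the diene to cost energy too. The reaction should then be clearly less exothermic than an all-carbon case, but still negative.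

For everything below, unless something else is named, barriers are counted from the separated molecules and given in electronic energy, in the gas phase, at ωB97M-V/def2-TZVP//B3LYP-D3(BJ)/def2-SVP. On that footing the calculation arrives at a 22.5 kcal/mol barrier in electronic energy above the separated molecules at ωB97M-V/def2-TZVP//B3LYP-D3(BJ)/def2-SVP in the gas phase. As for the height of the climb, the blind forecast of 28.0 kcal/mol for the barrier in electronic energy above the separated molecules at ωB97M-V/def2-TZVP//B3LYP-D3(BJ)/def2-SVP in the gas phase turned out 5.5 kcal/mol too high.

Now keep the saddle point and change the kind of energy. The next stop is a 24.6 kcal/mol barrier in electronic energy with zero-point energy above the separated molecules at ωB97M-V/def2-TZVP//B3LYP-D3(BJ)/def2-SVP in the gas phase. One stop on stands a 23.5 kcal/mol barrier in enthalpy above the separated molecules at ωB97M-V/def2-TZVP//B3LYP-D3(BJ)/def2-SVP in the gas phase.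

The free energy of activation is the difference in free energy between the saddle point and the reactants, at a chosen temperature and standard state. The calculation places here a 38.8 kcal/mol barrier in free energy (harmonic, 1 atm) above the separated molecules at ωB97M-V/def2-TZVP//B3LYP-D3(BJ)/def2-SVP in the gas phase. The treatment of the low modes brings a 39.1 kcal/mol barrier in free energy (low modes after Grimme, 1 atm) above the separated molecules at ωB97M-V/def2-TZVP//B3LYP-D3(BJ)/def2-SVP in the gas phase. The standard state is the remaining choice, which leaves a 36.9 kcal/mol barrier in free energy (harmonic, 1 M) above the separated molecules at ωB97M-V/def2-TZVP//B3LYP-D3(BJ)/def2-SVP in the gas phase. Its partner is a 37.2 kcal/mol barrier in free energy (low modes after Grimme, 1 M) above the separated molecules at ωB97M-V/def2-TZVP//B3LYP-D3(BJ)/def2-SVP in the gas phase.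

Next comes the level of theory. Keeping the structures of the saddle point and of the minima on both sides as B3LYP-D3(BJ)/def2-SVP gave them, the barrier in electronic energy above the separated molecules in the gas phase is 16.5 kcal/mol at B3LYP-D3(BJ)/def2-SVP, 22.6 kcal/mol at M06-2X/def2-TZVP, 17.9 kcal/mol at PBE0-D3(BJ)/def2-TZVP and 22.5 kcal/mol at ωB97M-V/def2-TZVP. Set against B3LYP-D3(BJ)/def2-SVP, M06-2X/def2-TZVP//B3LYP-D3(BJ)/def2-SVP raises the barrier, counted from the separated molecules, by 6.1 kcal/mol; both barriers are in electronic energy in the gas phase. Set against B3LYP-D3(BJ)/def2-SVP, PBE0-D3(BJ)/def2-TZVP//B3LYP-D3(BJ)/def2-SVP raises the barrier, counted from the separated molecules, by 1.4 kcal/mol; both barriers are in electronic energy in the gas phase.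

That leaves the place where the step leads. The path ends with a reaction energy that comes to -24.6 kcal/mol in electronic energy between the minima at the two ends of the path at ωB97M-V/def2-TZVP//B3LYP-D3(BJ)/def2-SVP in the gas phase. The geometry's own level reports a reaction energy that comes to -22.2 kcal/mol in electronic energy between the minima at the two ends of the path at B3LYP-D3(BJ)/def2-SVP in the gas phase. The step also has a reaction energy that comes to -28.5 kcal/mol in electronic energy between the separate, relaxed molecules of the two sides at ωB97M-V/def2-TZVP//B3LYP-D3(BJ)/def2-SVP in the gas phase. The blind forecast of -16.0 kcal/mol for the reaction energy in electronic energy between the separate, relaxed molecules of the two sides at ωB97M-V/def2-TZVP//B3LYP-D3(BJ)/def2-SVP in the gas phase turned out 12.5 kcal/mol too high.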